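How close can someone come to this step's barrier and transition state by looking at the structures alone?

The forecaster could see the drawn structures and which bonds change; it could see no number of the calculation. Here is the step as drawn: `O=[c:4]1[o:3][n:2][c:8](-[c:5]2ccccc2C2OCCO2)[o:1]1>>O=[C:4]=[O:3].c1cc[c:5]([N:2]=[C:8]=[O:1])c(C2OCCO2)c1`. As drawn, from left to right, this step is a loss of carbon dioxide from a dioxazolone to an isocyanate (the Lossen type).

Let us read the drawing slowly. On the left stands a five-membered ring of O1, C4, O3, N2 and C8, and C4 carries a further oxygen outside the ring. C8 is bonded to C5 of a benzene ring, and the carbon next to C5 bears a second five-membered ring with two oxygens. On the right, C4 with O3 and the outer oxygen is carbon dioxide, and N2 is bonded to C5 as part of the isocyanate. So three bonds must break, C5-C8, N2-O3 and C4-O1, and one must form, C5-N2.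

The forecaster thought the nitrogen-oxygen bond weak and expected it to be stretched well beyond its normal length. The forecaster reasoned that the barrier would be set mainly by stretching that bond and partly breaking the carbon-oxygen bond to C4. It expected that second bond to be somewhat longer than the first at the saddle. The forecaster reasoned that four bond changes shared across one saddle would place the transition state near the middle of the path. It guessed a figure for the barrier and one for each of those two lengths.

Now take the calculation, one question at a time, beginning with the nitrogen-oxygen bond. The optimised structures have N2-O3 measuring 1.41 Å at the reactant end of the path and N2-O3 measuring 1.95 Å at the transition state. The forecast of 1.80 Å for N2-O3 was 0.15 Å too short, which counts as a hit.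

The carbon-oxygen bond to C4 is the next question, and the calculation has C4-O1 measuring 1.38 Å at the reactant end of the path and C4-O1 measuring 2.11 Å at the transition state. The forecast of 1.88 Å for C4-O1 was 0.23 Å too short.

What about the two bonds at C5? The transition state has C5-N2 measuring 2.14 Å and C5-C8 measuring 1.53 Å. The path then carries the new bond on to C5-N2 measuring 1.39 Å at the product end of the path.

The next measure is the bond order, and by bond order is meant the Wiberg bond order in the IAO basis, by charge the IAO charge, at B3LYP-D3(BJ)/def2-SVP. For the two ring bonds the calculation assigns a bond order of 0.33 for N2-O3 at the transition state and a bond order of 0.20 for C4-O1. The bonds at C5 stand at a bond order of 0.84 for C5-C8 and a bond order of 0.18 for C5-N2. Look at the oxygens as well: O1 carries -0.30 e on O1 at the reactant end of the path and -0.47 e on O1 at the transition state. O3 has -0.21 e on O3 at the reactant end of the path and -0.31 e on O3 at the transition state.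

How far has each bond come on its way? N2-O3 has covered 66% of the way to its product bond order, and C4-O1 has covered 79% of the way to its product bond order. C5-C8 has covered 19% of the way to its product bond order, and C5-N2 has covered 16% of the way to its product bond order. The path runs in one stage. On average the four forming and breaking bonds stand at 45% of their change in bond order at the transition state, and the calculation has a synchronicity of 0.59 at the transition state. The blind forecast that the transition state would be central holds: this is a central transition state.

Now the energies: unless something else is named, an energy here is an electronic energy at ωB97M-V/def2-TZVP on geometries from B3LYP-D3(BJ)/def2-SVP in the gas phase, and a barrier is counted from the reactant at its lowest located minimum. Between the two sides of the step lies a -40.0 kcal/mol reaction energy in electronic energy between the separate, relaxed molecules of the two sides at ωB97M-V/def2-TZVP//B3LYP-D3(BJ)/def2-SVP in the gas phase. Going from the gas phase to the SMD (solvation model based on density) continuum model of acetonitrile at B3LYP-D3(BJ)/def2-SVP, in electronic energy, moves the barrier, counted from the reactant at its lowest located minimum, by 0.4 kcal/mol, which counts as about the same. For the climb itself, keeping the structures of the saddle point and of the minima on both sides as B3LYP-D3(BJ)/def2-SVP gave them, the barrier in electronic energy above the reactant at its lowest located minimum in the gas phase is 39.3 kcal/mol at B3LYP-D3(BJ)/def2-SVP, 50.2 kcal/mol at M06-2X/6-31G(d), 46.8 kcal/mol at PBE0-D3(BJ)/def2-SVP, 46.7 kcal/mol at ωB97X-D/def2-SVP and 43.0 kcal/mol at ωB97M-V/def2-TZVP. The blind forecast of 33.0 kcal/mol for the barrier in electronic energy above the reactant at its lowest located minimum at ωB97M-V/def2-TZVP//B3LYP-D3(BJ)/def2-SVP in the gas phase was 10.0 kcal/mol too low.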